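Notes on `O[CH3:5].[H]/N=[CH:7]\[O:6]N>>[H]/N=[CH:7]\[CH2:5]O.N[OH:6]`: the reacting carbon C5 of methanol carries a hydroxyl group and three hydrogens, H5 among them, while the reacting carbon C7 of the other molecule carries one hydrogen, a double bond to an imine nitrogen with its own hydrogen, and O6, which in turn carries an amino group. The steps classed with this one are steps that start from two molecules, taken from a public data set and computed anew; they share one pattern of bonds with it: a carbon-carbon bond forms, a hydrogen-oxygen bond forms, a carbon-hydrogen bond breaks and a carbon-oxygen bond breaks. The class takes in which changing bonds share an atom and leaves out all else in a structure; in size the members go up to 10 non-hydrogen atoms. Neither molecule has a formal charge as drawn. The heavy atoms of the second molecule make an unbranched chain of four: imine nitrogen, C7, O6, amino nitrogen. Each reacting carbon has a single bond to an oxygen, C5 to its hydroxyl oxygen and C7 to O6. C5 has four single bonds, whereas C7 is part of the double bond. O6 has no hydrogen as drawn. Four bonds change. C5-H5 breaks and O6-H5 forms, so H5 ends up on oxygen. C7-O6 breaks and C5-C7 forms, so C7 exchanges O6 for C5. At the saddle point C5, H5, O6 and C7 make up a ring of four atoms. The products are hydroxylamine, with O6 now bearing the former H5 and the amino group, and an imine whose C7 now bears C5, with C5 bearing the hydroxyl group and two hydrogens. Measured from the separated molecules, the two barriers share one level, B3LYP-D3(BJ)/def2-SVP in the gas phase, which also gave geometries and harmonic frequencies; in this class two molecules meet at the saddle point. The energy that vibrations keep at absolute zero, the zero-point energy, differs between starting point and saddle point: that difference is added to the electronic barrier. In electronic energy the barrier is 74.0 kcal/mol, with zero-point energy 71.2 kcal/mol: this step's correction comes to -2.8 kcal/mol. 71 steps of the class are counted: their median correction is -3.0 kcal/mol, and four of five run from -4.0 kcal/mol to -2.1 kcal/mol; this step's correction lies inside that range. With only the electronic barrier of a further step in hand: take off 3.0 kcal/mol, keep 1.0 kcal/mol as margin; at least four of five counted steps lay inside. What the median correction gives here, 71.0 kcal/mol, misses the computed 71.2 kcal/mol by 0.2 kcal/mol: inside the margin. With the geometries unchanged, a better level, ωB97M-V/def2-TZVP, gives this step an electronic barrier of 83.4 kcal/mol.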